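Read as drawn, a carboxylic acid group and an amino group sit on the two inner carbons of a conjugated diene in the step `C=[C:7](/C(N)=C\C)[C:9](=O)[OH:3]>>C=[CH:7]/C(N)=C\C.O=[C:9]=[O:3]`. Steps of two public data sets, computed anew, with the same pattern of forming, breaking and order-changing bonds between the same elements make up its class.

C7 is the reacting carbon of the diene. It has three neighbours: the methylene end, joined to it by a double bond; C9, the carbon of the acid group; and the inner carbon that bears the amino group. That amino-bearing carbon is double-bonded in turn to a carbon with a methyl group, and this end of the diene is drawn alike on both sides of the arrow. The nitrogen is bonded to no reacting atom. C9 carries a carbonyl oxygen, which has no label, and O3, which holds H3. The four named atoms therefore lie in one chain, C7, C9, O3, H3, with C7 and H3 at its two ends, and no bond joins those two ends in the reactant. Every atom of the reactant is drawn neutral, and one molecule gives two.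

Two bonds break in this step and one forms. O3-H3 breaks, C9-C7 breaks, C7-H3 forms, and C9-O3 rises to a double bond. At the saddle point the reacting atoms form a ring of four atoms. In the diene product, C7 bears the former H3 in the place of the acid group and keeps its other two neighbours. C9 ends up in carbon dioxide, double-bonded to O3 and to the unlabelled oxygen.

Both barriers are electronic energies in the gas phase, counted from the minimum at the reactant end of the path, on geometries from B3LYP-D3(BJ)/def2-SVP. Between M06-2X/def2-TZVP and ωB97M-V/def2-TZVP this step's barrier moves by -0.8 kcal/mol: from 64.1 kcal/mol to 63.3 kcal/mol. Its class, 194 steps computed alike, has a median of -0.3 kcal/mol for that change, with eight of ten from -1.2 kcal/mol to 0.0 kcal/mol: this step lies inside that span. The class's median move, -0.3 kcal/mol, is small: what counts on a next step of this class computed alike is the allowance: the barrier at M06-2X/def2-TZVP with the median added came within 0.9 kcal/mol of the barrier at ωB97M-V/def2-TZVP in eight of ten or more of these steps. This step's own sum, 63.8 kcal/mol, misses its barrier at ωB97M-V/def2-TZVP by 0.5 kcal/mol: within the allowance; without the median added the miss is 0.8 kcal/mol; this step is itself among the 194 steps counted.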